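What happens to the barrier of a cycloaddition, and to its transition state, when a single group on the dipole is exchanged? The vinyl member is drawn as `C=C/[CH:1]=[N+:5](\C)[CH2-:4].C/[CH:7]=[CH:3]\OC(F)(F)F>>C=C[C@@H:1]1[N:5](C)[CH2:4][C@H:7](C)[C@@H:3]1OC(F)(F)F`: the dipole `C=C/[CH:1]=[N+:5](/[CH2-:4])C` meets the alkene `C/[CH:7]=[CH:3]\OC(F)(F)F`. In the dipole, C1 is doubly bonded to N5, N5 carries a methyl group and the formal positive charge, and C4 is a methylene end with the formal negative charge. The alkene carries a methyl group on C7 and a trifluoromethoxy group on C3. C1-C3 forms, C4-C7 forms, and C1-N5 and C3-C7 each drop to a single bond. The product `C=C[C@H:1]1[C@@H:3](OC(F)(F)F)[C@@H:7](C)[CH2:4][N:5]1C` is a five-membered ring that contains one nitrogen. The acetyl member starts from the dipole `[CH2-:4]/[N+:5](C)=[CH:1]/C(C)=O` and meets the same alkene: the vinyl group on C1 is replaced by an acetyl group, and nothing else differs. C1 gains a bond in this step, and the change sits directly on that reacting atom.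

How high is the barrier for each member? Does the exchange alter the charge on C1 alone, or also the charge at the other end of the dipole? Where does each step end?

The setting, unless another is named: electronic energy, ωB97M-V/def2-TZVP//B3LYP-D3(BJ)/def2-SVP, the gas phase, with a barrier measured from the separated molecules. In the calculation, going from the acetyl member to the vinyl member lowers the barrier in electronic energy above the separated molecules at ωB97M-V/def2-TZVP//B3LYP-D3(BJ)/def2-SVP in the gas phase by 5.5 kcal/mol, from 6.6 kcal/mol to 1.1 kcal/mol.

The bond orders are of Wiberg's kind, in the IAO basis and the charges are IAO charges, at B3LYP-D3(BJ)/def2-SVP. Both transition states are endo, the reacting atoms form a ring of five atoms, and in the acetyl member the carbonyl group is s-cis to the reacting C1-N5 double bond. For the position of these saddle points on the path, the transition state is early in both members. Across the reacting atoms of the alkene and the progress of the new bonds, the two members are about the same in the mean share of their change in bond order that the two forming bonds have made, the charge on C3, the charge on C7 and the synchronicity, all at the transition state.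

The exchanged group stands on C1, and the new bond at that atom is C1-C3. What charge does C1 carry in each member? At the computed saddle points, the charge on C1 at the transition state of the acetyl member, -0.16 e, is more negative than that at the transition state of the vinyl member, -0.10 e. The second new bond, C4-C7, starts at the methylene end of the dipole, two bonds from C1 through N5. At that atom, the charge on C4 at the transition state of the acetyl member, -0.21 e, is more positive than that at the transition state of the vinyl member, -0.27 e.

Then comes the end of the step, the closed ring. As computed, the reaction energy in electronic energy between the separate, relaxed molecules of the two sides at ωB97M-V/def2-TZVP//B3LYP-D3(BJ)/def2-SVP in the gas phase for the acetyl member, -59.9 kcal/mol, is higher than that for the vinyl member, -68.9 kcal/mol. With the method that supplied the geometries, the barrier in electronic energy above the separated molecules at B3LYP-D3(BJ)/def2-SVP in the gas phase for the acetyl member, 2.4 kcal/mol, is higher than that for the vinyl member, -1.4 kcal/mol.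

Does the charge on C4 at the transition state go along with the barrier in this pair?

In this pair the lower barrier in electronic energy above the separated molecules at ωB97M-V/def2-TZVP//B3LYP-D3(BJ)/def2-SVP in the gas phase goes with the more negative charge on C4 at the transition state.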